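`COC(=O)CC[C:2](=[O:1])[CH2:6][SiH3:7]>>COC(=O)CC[C:2]([O:1][SiH3:7])=[CH2:6]`

`CCC(=O)C[C:2](=[O:1])[CH2:6][SiH3:7]>>CCC(=O)C[C:2]([O:1][SiH3:7])=[CH2:6]`

Read from left to right, both reactions drawn here are of one class: each is a 1,3-shift of a silyl group from carbon to oxygen.

Same in both reactions: a ketone with its carbonyl made of C2 and O1, C6 as a methylene on C2, and a silyl group on C6, its silicon labelled Si7 and bearing three hydrogens. Si7-O1 forms and Si7-C6 breaks. C6-C2 rises to a double bond and C2-O1 drops to a single bond. C2 has one further neighbour, an unlabelled methylene carbon, and that carbon carries the one group that is changed. In the (methoxycarbonyl)methyl member it carries a (methoxycarbonyl)methyl group: another methylene, then a methyl ester. In the propanoyl member it carries a propanoyl group: a second ketone carbonyl, then an ethyl. The changed group therefore stands on the carbon next to C2, on no atom that gains or loses a bond. Each product is a silyl enol ether: C6 is now a terminal methylene double-bonded to C2, and O1 on C2 carries the silyl group. The ester of the (methoxycarbonyl)methyl member and the second ketone of the propanoyl member stay as drawn in the products.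

Both members' barriers are counted from the reactant at its lowest located minimum; no structure is optimised anew for the other kind of energy: geometries and harmonic frequencies are those of B3LYP-D3(BJ)/def2-SVP; the numbers compared are barriers at B3LYP-D3(BJ)/def2-SVP in the gas phase; at 1.0 kcal/mol or less a gap counts as too close to call; a zero-point-corrected energy holds the electronic energy and the zero-point energy of the harmonic vibrations.

The (methoxycarbonyl)methyl member's barrier stands at 32.2 kcal/mol and the propanoyl member's at 34.1 kcal/mol in electronic energy; between the two lies a gap of 1.9 kcal/mol, the (methoxycarbonyl)methyl member being the lower.

The (methoxycarbonyl)methyl member comes to a barrier of 31.7 kcal/mol in the zero-point-corrected energy, the propanoyl member to one of 33.3 kcal/mol; the gap is 1.6 kcal/mol, and the lower barrier is the (methoxycarbonyl)methyl member's.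

The barriers move by -0.5 kcal/mol for the (methoxycarbonyl)methyl member and by -0.8 kcal/mol for the propanoyl member between electronic energy and the zero-point-corrected energy; taken as the propanoyl member's barrier less the (methoxycarbonyl)methyl member's, the gap is +1.9 kcal/mol in electronic energy and +1.6 kcal/mol in the zero-point-corrected energy, a move of 0.3 kcal/mol.

For the 196 pairs counted in this class, which 185 reactions make up, the sizes of the moves have these medians: 0.9 kcal/mol for a barrier, 0.2 kcal/mol for a gap; for eight of ten gaps the move is 0.3 kcal/mol or less; the order that is called in electronic energy, in 127 pairs, stands in the zero-point-corrected energy in 122, is turned round in none and is too close to call in 5; this pair is one of those counted.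

If a further pair of this class is in question, take the gap in electronic energy as the estimate of the gap in the zero-point-corrected energy, usually to within 0.3 kcal/mol; against a gap's 0.2 kcal/mol, a barrier's own median move is 0.9 kcal/mol: twice as much or more; how true the harmonic treatment is lies outside these numbers.

Here the gap moves by 0.3 kcal/mol, which is within the allowance of 0.3 kcal/mol; the (methoxycarbonyl)methyl member has the lower barrier in electronic energy and in the zero-point-corrected energy alike: the order holds.

How often such an estimate holds was counted on some computed cases of the class; for further cases it may hold less often.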